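`C[C:4]#[N+:1][O-:5].O=[N+]([O-])/[CH:3]=[CH:6]/C1CC1`

A methyl group sits on C4 of `C[C:4]#[N+:1][O-:5]`, where C4 carries a triple bond to N1, and N1, with a formal positive charge, holds O5, with a formal negative charge. In `O=[N+]([O-])/[CH:3]=[CH:6]/C1CC1` the double bond runs between C3 and C6: C3 bears the nitro group and one hydrogen, and C6 bears the cyclopropyl group and one hydrogen. The product as drawn is `C[C:4]1=[N:1][O:5][C@@H:6](C2CC2)[C@@H:3]1[N+](=O)[O-]`. As drawn, from left to right, this step is a 1,3-dipolar cycloaddition of a nitrile oxide to an alkene.

Two new bonds join the molecules: C4-C3 forms between the nitrile oxide carbon and the nitro-bearing carbon, and O5-C6 forms between the oxygen and the cyclopropyl-bearing carbon. C3-C6 drops to a single bond. C4-N1 is triple on the left and double on the right. The formal charges on N1 and O5 are gone in the product. Its ring has five members, C4, N1, O5, C6 and C3, with the nitro group on the ring carbon next to C4 and the cyclopropyl group on the ring carbon next to O5. C3 and C6 are both drawn as stereocentres.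

Barriers are told in electronic energy, at B3LYP-D3(BJ)/def2-SVP; each barrier stands above the separated molecules; nothing was optimised in a solvent model: the gas-phase geometries are kept, and the energy in such a model is computed on them as they are. This step's barrier is 6.5 kcal/mol in the gas phase and 8.3 kcal/mol in a conductor-like polarizable continuum model of toluene: the change of medium shifts the barrier by +1.8 kcal/mol. Taking the 1,540 counted steps of the class together, the shift of the barrier has +0.9 kcal/mol as its median and +0.5 kcal/mol to +1.5 kcal/mol as the span of eight in ten; this step belongs to those counted and lies above that span. For a further step that belongs to this class, add 0.9 kcal/mol to its barrier in the gas phase to estimate the one in the conductor-like model of toluene, the margin being 0.6 kcal/mol, the span's greatest distance from the median; the margin is as wide as the shift scatters in the class and says nothing of a model's accuracy; with 0.6 kcal/mol of margin on 0.9 kcal/mol, eight cases of ten share the sign of the shift, while its size runs from +0.5 kcal/mol to +1.5 kcal/mol. This step's barrier by the rule is 6.5 kcal/mol plus 0.9 kcal/mol, which is 7.4 kcal/mol, beside 8.3 kcal/mol computed in the conductor-like model of toluene, a distance of 0.9 kcal/mol, outside the margin; with nothing added the gap would be 1.8 kcal/mol.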